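Let us put one pair of molecules on the board, `COC(=O)C[N+:3](=[CH2:2])[O-:9]` and `C[C:1](C(F)(F)F)=[CH2:5]`, and let four paths leave from that same pair. C2 and O9 are the two ends of the dipole, with N3 in the middle, and N3 also carries the ester side chain through a methylene link. C1 and C5 are the alkene carbons: C1 bears the methyl and the trifluoromethyl group, and C5 is the bare methylene end. Whichever way the two molecules meet, a ring of five atoms closes, and C2-N3 and C1-C5 each drop to a single bond.

The fork lies in where C1 ends up. Two paths put the substituted carbon at oxygen: `COC(=O)C[N+:3](=[CH2:2])[O-:9].C[C:1](C(F)(F)F)=[CH2:5]>>COC(=O)C[N:3]1[CH2:2][CH2:5][C@@:1](C)(C(F)(F)F)[O:9]1`. There C2-C5 and O9-C1 form. The other two put it at carbon: `COC(=O)C[N+:3](=[CH2:2])[O-:9].C[C:1](C(F)(F)F)=[CH2:5]>>COC(=O)C[N:3]1[CH2:2][C@:1](C)(C(F)(F)F)[CH2:5][O:9]1`. There C2-C1 and O9-C5 form. Each pair then divides by name into an exo path and an endo path, with the same bonds made.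

So we have questions to put. How far have the new bonds come at each transition state? How high is each barrier? Does the position of C1 or the name exo or endo separate the paths?

We need one convention for the bonds: by bond order is meant the Wiberg bond order in the IAO basis, by charge the IAO charge, at B3LYP-D3(BJ)/def2-SVP.

We begin with the exo path at oxygen. Endo and exo go by the alkene's methyl group here, and not by its trifluoromethyl group. C2-C5 has made 41% of its change in bond order at the transition state of the exo substituted carbon at oxygen path, and O9-C1 has made 30% of its change in bond order.

Now the endo path at carbon. C2-C1 has made 37% of its change in bond order at the transition state of the endo substituted carbon at carbon path, and O9-C5 has made 39% of its change in bond order. Comparing those two figures, O9-C5 and C2-C1 are about equally far along at the transition state of the endo substituted carbon at carbon path.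

Next comes the endo path at oxygen. C2-C5 has made 41% of its change in bond order at the transition state of the endo substituted carbon at oxygen path, and O9-C1 has made 31% of its change in bond order.

Then the exo path at carbon. C2-C1 has made 36% of its change in bond order at the transition state of the exo substituted carbon at carbon path, and O9-C5 has made 39% of its change in bond order. Here too, O9-C5 and C2-C1 are about equally far along at the transition state of the exo substituted carbon at carbon path.

Where do these four saddle points stand along their paths? The transition state is early in all four paths.

Now the heights. Unless something else is named, barriers are counted from the separated molecules and given in electronic energy, in the gas phase, at ωB97M-V/def2-TZVP//B3LYP-D3(BJ)/def2-SVP. The calculation sets the four paths side by side, in rising order of the barrier in electronic energy above the separated molecules at ωB97M-V/def2-TZVP//B3LYP-D3(BJ)/def2-SVP in the gas phase: the exo substituted carbon at oxygen path, 8.0 kcal/mol; the exo substituted carbon at carbon path, 9.8 kcal/mol, and the endo substituted carbon at oxygen path, 10.0 kcal/mol, about the same; the endo substituted carbon at carbon path, 11.6 kcal/mol.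

Let us look at the two exo paths as a pair. The exo substituted carbon at oxygen path is favoured over the exo substituted carbon at carbon path, of the paths computed. As for the size of the gap, the barrier in electronic energy above the separated molecules at ωB97M-V/def2-TZVP//B3LYP-D3(BJ)/def2-SVP in the gas phase of the exo substituted carbon at oxygen path lies 1.8 kcal/mol below that of the exo substituted carbon at carbon path.

And the two paths at oxygen? The barrier in electronic energy above the separated molecules at ωB97M-V/def2-TZVP//B3LYP-D3(BJ)/def2-SVP in the gas phase of the endo substituted carbon at oxygen path lies 2.0 kcal/mol above that of the exo substituted carbon at oxygen path.

What charges do the alkene carbons carry in the two exo paths? At oxygen, the calculation places -0.31 e on C5 at the transition state of the exo substituted carbon at oxygen path and 0.01 e on C1. At carbon, it places -0.10 e on C1 at the transition state of the exo substituted carbon at carbon path and -0.20 e on C5.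

Finally we turn to the products. In rising order of the reaction energy in electronic energy between the separate, relaxed molecules of the two sides at ωB97M-V/def2-TZVP//B3LYP-D3(BJ)/def2-SVP in the gas phase: the endo substituted carbon at oxygen path, -39.9 kcal/mol; the exo substituted carbon at oxygen path, -38.6 kcal/mol; the endo substituted carbon at carbon path, -36.8 kcal/mol, and the exo substituted carbon at carbon path, -36.8 kcal/mol, about the same.

Does the reaction energy go along with the barrier here?

Among the four paths, in three of the four pairs that differ in both, the lower barrier in electronic energy above the separated molecules at ωB97M-V/def2-TZVP//B3LYP-D3(BJ)/def2-SVP in the gas phase goes with the lower reaction energy between the separate, relaxed molecules of the two sides, in the other one with the higher; in one further pair the barrier differs though the reaction energy does not.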